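Notes to self, same saddle point at other levels. Two bonds to make in `CC(=O)[C:9](C(C)=O)=[S+:5][O-:1].CS[CH:2]=[CH2:4]>>CS[C@H:2]1[O:1][S:5][C:9](C(C)=O)(C(C)=O)[CH2:4]1`: C9-C4 and O1-C2. Nothing is lost outright in the drawing, but C9-S5 drops to a single bond, and C4-C2 drops to a single bond. The step drawn here, read from left to right, is a 1,3-dipolar cycloaddition of a sulfine (a thiocarbonyl oxide) to an alkene.

Reading the left side: `CC(=O)[C:9](C(C)=O)=[S+:5][O-:1]` carries two acetyl groups on C9, with S5 on C9 and O1 on S5, the sulfur formally positive and the oxygen formally negative. In `CS[CH:2]=[CH2:4]`, C2 bears the methylthio group and C4 is the methylene end. So C4 goes onto C9, and O1 goes onto C2. The product `CS[C@@H:2]1[CH2:4][C:9](C(C)=O)(C(C)=O)[S:5][O:1]1` is a ring of five atoms, running C2, O1, S5, C9, C4, with both acetyl groups still on C9 and the methylthio group still on C2. At the saddle point the reacting atoms form a ring of five atoms, exo with the methylthio group as the reference.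

The saddle point and the minima on both sides were optimised at B3LYP-D3(BJ)/def2-SVP in the gas phase; each other level here is a single point on those geometries. Open questions for this step: how much does the barrier differ from level to level, how high is it at each level, and what happens to the reaction energy? What follows is electronic energy at B3LYP-D3(BJ)/def2-SVP in the gas phase, with each barrier counted from the separated molecules, wherever nothing else is named.

Shifts come first, and the basis set is the place to start. In electronic energy in the gas phase, the change from B3LYP-D3(BJ)/def2-SVP to B3LYP-D3(BJ)/6-31G(d)//B3LYP-D3(BJ)/def2-SVP moves the barrier, counted from the separated molecules, by 0.6 kcal/mol: the two values count as about the same. Next, the change of functional. In electronic energy in the gas phase, the change from B3LYP-D3(BJ)/def2-SVP to PBE0-D3(BJ)/def2-SVP//B3LYP-D3(BJ)/def2-SVP moves the barrier, counted from the separated molecules, by 0.5 kcal/mol: the two values count as about the same.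

Now the barriers themselves, in that order. The geometry's own level leaves the step with a barrier that comes to 2.4 kcal/mol above the separated molecules, in electronic energy at B3LYP-D3(BJ)/def2-SVP in the gas phase. The single point with the other basis set yields a barrier that comes to 3.0 kcal/mol above the separated molecules, in electronic energy at B3LYP-D3(BJ)/6-31G(d)//B3LYP-D3(BJ)/def2-SVP in the gas phase. The single point with the other functional yields a barrier that comes to 1.9 kcal/mol above the separated molecules, in electronic energy at PBE0-D3(BJ)/def2-SVP//B3LYP-D3(BJ)/def2-SVP in the gas phase, alongside a barrier that comes to 13.9 kcal/mol above the complex of the two partners, in electronic energy at PBE0-D3(BJ)/def2-SVP//B3LYP-D3(BJ)/def2-SVP in the gas phase. The depth of the complex is no sharp number here: in a double-zeta basis close partners borrow each other's basis functions, and that lowers both the complex and the transition state by a few kcal/mol against the separated molecules.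

What about the far end of the path, the ring against the two separated partners? The geometry's own level assigns the step a -45.0 kcal/mol reaction energy between the separate, relaxed molecules of the two sides, in electronic energy at B3LYP-D3(BJ)/def2-SVP in the gas phase. The other basis set brings a -42.9 kcal/mol reaction energy between the separate, relaxed molecules of the two sides, in electronic energy at B3LYP-D3(BJ)/6-31G(d)//B3LYP-D3(BJ)/def2-SVP in the gas phase. The other functional brings a -52.8 kcal/mol reaction energy between the separate, relaxed molecules of the two sides, in electronic energy at PBE0-D3(BJ)/def2-SVP//B3LYP-D3(BJ)/def2-SVP in the gas phase. Outside that comparison, ωB97M-V/def2-TZVP, which benchmarks usually find more accurate, gives this step a barrier of 21.4 kcal/mol above the complex of the two partners on the same geometries. For steps much like this one ωB97M-V/def2-TZVP puts the reaction energy about 6 kcal/mol higher than B3LYP-D3(BJ)/6-31G(d) does, which would make it about -37 kcal/mol for this step.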